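`CC(C)c1ccc[c:1]([C:6](=O)[N:7]=[N+:5]=[N-:8])c1`

Groups at the reacting atoms, as drawn: C1 is a carbon of a benzene ring and bears C6, a carbonyl carbon; C6 bears its oxygen and N7; and N7 opens the azide chain N7, N5, N8, with a formal plus charge on N5 and a formal minus charge on N8. The two ring carbons next to C1 each carry a hydrogen atom. The ring carbon beyond one of those two neighbours bears an isopropyl group, meta to C1, and this is the one ring substituent besides the acyl azide group.

The step as drawn is `CC(C)c1ccc[c:1]([C:6](=O)[N:7]=[N+:5]=[N-:8])c1>>CC(C)c1ccc[c:1]([N:7]=[C:6]=O)c1.[N:5]#[N:8]`.

As drawn, from left to right, this step is a Curtius rearrangement.

Now the two sides, atom by atom. One molecule goes in, the acyl azide `CC(C)c1ccc[c:1]([C:6](=O)[N:7]=[N+:5]=[N-:8])c1`, and two come out: the aryl isocyanate `CC(C)c1ccc[c:1]([N:7]=[C:6]=O)c1` and the nitrogen molecule `[N:5]#[N:8]`. Between these structures one bond forms and two break. C1-N7 is the new bond, and it joins the ring carbon directly to nitrogen. C1-C6 breaks, which parts the ring from the carbonyl carbon. N7-N5 breaks as well, and that releases the pair N5 and N8 as a separate molecule.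

Two further bonds stay in place and change their order. C6-N7 rises to a double bond, and N5-N8 rises to a triple bond. C6 keeps its oxygen, with a carbon-oxygen double bond drawn on both sides.

The connectivity of the chain is the thing to keep in mind. On the left, the ring is attached to C6, and C6 is attached to N7. On the right, the ring is attached to N7, and N7 is attached to C6. The formal charges on N5 and N8 appear on the left side alone, and both products are drawn without charges. The isopropyl group stands in the product at the same ring position, meta to C1, and the two ring neighbours of C1 still carry their hydrogen atoms.

What remains to ask of the path between these two ends is how far C1-N7, C1-C6 and N7-N5 have come at its saddle point.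

At B3LYP-D3(BJ)/def2-SVP in the gas phase: electronic energies, counted from the minimum at the reactant end of the path; a bond's progress is the share made of its change in Wiberg bond order between the path's two ends. The step has a barrier of 40.9 kcal/mol and a reaction energy of -46.9 kcal/mol. The saddle point has C1-N7 at 2.12 Å (bond order 0.18), C1-C6 at 1.56 Å (bond order 0.80) and N7-N5 at 1.76 Å (bond order 0.53). 34%: so far, on the mean, the three forming and breaking bonds have come at the saddle point; over 165 steps of the class, computed alike, the median is 35%, and the middle eight tenths run from 33% to 36%: this step lies at the lower edge of that span. Up to a reaction energy of -47.7 kcal/mol, their median, these steps make up the more downhill half, with saddle points at a median of 35%; the other half at 35%: in this class the two halves do not part clearly; this step is of the less downhill half. Three classes, computed alike and ordered by their median reaction energies, each with that median and, behind it, the median of how far the bonds have come at its saddle points: this step's class, 165 steps: -47.7 kcal/mol, 35%; a hetero-Diels-Alder reaction of a diene with a heterodienophile, 614 steps: -15.4 kcal/mol, 43%; a [2+2] cycloreversion of a beta-lactam to an alkene and an isocyanate, 34 steps: +13.8 kcal/mol, 66%. On the same geometries the more reliable ωB97M-V/def2-TZVP gives this step a barrier of 31.8 kcal/mol and a reaction energy of -54.9 kcal/mol. At ωB97M-V/def2-TZVP the median reaction energy for this step's class would be about -56 kcal/mol in place of -47.7 kcal/mol.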